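The forecaster's first thought on seeing the structures would be that the carbanion carbon should act as a nucleophile toward the amide carbonyl carbon. Let us put the reactant on the board: `N[C:5](=O)[CH2:1]/[N:4]=[O+:8]\[CH2-:3]`. As drawn, C3 is a methylene end with a formal negative charge, bonded to O8, which bears the formal positive charge. O8 is joined to N4, N4 to the methylene carbon C1, and C1 carries the carboxamide carbon C5. The product we write next to it: `N[C:5](=O)[CH2:3][O:8][N:4]=[CH2:1]`. Here C5 sits on C3, N4-O8 has dropped from a double to a single bond, and C1 has become the terminal methylene of a carbon-nitrogen double bond, with all formal charges gone. Reading one drawing against the other, C3-C5 forms and C5-C1 breaks. The carboxamide group is handed across the chain, and the atoms C5, C1, N4, O8 and C3 close a ring of five atoms at the transition state.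

Now we follow the forecast a little further. The forecaster reasoned that C1 could leave as a carbon leaving group, and it reasoned that the charge left on C1 would be taken up by a double bond to N4. It pictured the new bond growing while the old one stretches, within one cyclic motion. The forecaster judged the driving force to be large, since a charge-separated ylide would become a neutral oxime ether with its amide intact. From that it inferred that the transition state should look like the reactant. The old bond to C5 was expected to be only somewhat stretched, and the new one was expected to be still long. On the height of the climb, the forecaster thought the carbonyl group would help by accepting electron density during the attack. It thought the amino group on C5 would work slightly against the attack by donating into the carbonyl. The forecaster concluded that the ylide carbanion should be reactive enough to keep the barrier down.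

We turn to the calculation, and we start with geometry. On the course of the rearrangement, the path has a single stage. For the bond being made, the optimised saddle point has C3-C5 at 2.10 Å at the transition state, against C3-C5 at 1.54 Å at the product end of the path. The blind forecast of 2.15 Å for C3-C5 at the transition state is 0.05 Å longer than the calculated value and counts as a hit. The bond being given up starts with C5-C1 at 1.55 Å at the reactant end of the path, and the saddle point shows C5-C1 at 1.84 Å at the transition state. On this second distance, the forecast of 1.70 Å for C5-C1 is 0.14 Å shorter than the calculated value and counts as a hit.

Distances are one way to ask how far the ring of reacting atoms has come; bond orders are another. A word on conventions before we use them: charges are IAO charges and bond orders are Wiberg bond orders in the IAO basis, at B3LYP-D3(BJ)/def2-SVP. In these terms we find a bond order of 0.39 for C3-C5 at the transition state and a bond order of 0.57 for C5-C1. The two flanking bonds of the ring take part as well, with a bond order of 1.18 for C3-O8 and a bond order of 1.35 for C1-N4. Measured against the whole change, C3-C5 has made 40% of its change in bond order, and C5-C1 has made 37% of its change in bond order. Put into a single figure, on average the two forming and breaking bonds stand at 39% of their change in bond order. Concerning the place of the saddle point along the path, the blind forecast that the transition state would be early holds: the transition state is early.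

What remains on the board is the energy, and for that we fix our bookkeeping: barriers are counted from the minimum at the reactant end of the path; unless something else is named they are given in electronic energy, in the gas phase, at ωB97M-V/def2-TZVP//B3LYP-D3(BJ)/def2-SVP. Across the whole step we read a reaction energy of -44.3 kcal/mol in electronic energy between the minima at the two ends of the path at ωB97M-V/def2-TZVP//B3LYP-D3(BJ)/def2-SVP in the gas phase. The climb to the saddle point comes out as a barrier in electronic energy above the minimum at the reactant end of the path at ωB97M-V/def2-TZVP//B3LYP-D3(BJ)/def2-SVP in the gas phase that comes to 20.7 kcal/mol. The blind forecast of 14.0 kcal/mol for the barrier in electronic energy above the minimum at the reactant end of the path at ωB97M-V/def2-TZVP//B3LYP-D3(BJ)/def2-SVP in the gas phase lies 6.7 kcal/mol under the calculated value.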